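Which groups sit on the reacting atoms of `O=[C:8]1[CH:9]=[C:6](Br)[C@@H:7]1F>>O=[C:8]=[CH:9]/[C:6](Br)=[CH:7]/F`? C8 carries the carbonyl oxygen and is bonded to C7 and C9. C7 carries the fluorine and one hydrogen, C6 carries the bromine, and C9 carries one hydrogen. The reactant has a ring of four carbons.

What has to change in the drawn bonds? C8-C7 breaks, which opens the ring. C8-C9 rises to a double bond, C6-C7 rises to a double bond, and C9-C6 drops to a single bond. The oxygen stays on C8, and each halogen stays on its carbon. The step drawn here, read from left to right, is an electrocyclic ring opening of a cyclobutenone to a vinylketene.

What should the structures say about the energies? The forecaster reasoned that the fluorine on C7 would rotate outward as the ring opened. The forecaster expected a barrier brought down by that outward fluorine. Opening the four-membered ring should release energy. The forecaster expected that gain to be partly offset by the loss of the conjugated enone and by the ketene. The forecaster concluded that the opening should be roughly thermoneutral and marginally uphill.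

How high is the barrier? The level is ωB97M-V/def2-TZVP//B3LYP-D3(BJ)/def2-SVP in the gas phase and the energies are given in electronic energy, unless something else is named; a barrier is counted from the reactant at its lowest located minimum. For the opening of this ring, the calculation gives a barrier in electronic energy above the reactant at its lowest located minimum at ωB97M-V/def2-TZVP//B3LYP-D3(BJ)/def2-SVP in the gas phase that comes to 24.6 kcal/mol. The blind forecast of 24.0 kcal/mol for the barrier in electronic energy above the reactant at its lowest located minimum at ωB97M-V/def2-TZVP//B3LYP-D3(BJ)/def2-SVP in the gas phase was 0.6 kcal/mol too low, which counts as a hit.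

Where does the count begin? A second count gives the step a barrier in electronic energy above the minimum at the reactant end of the path at ωB97M-V/def2-TZVP//B3LYP-D3(BJ)/def2-SVP in the gas phase that comes to 24.6 kcal/mol.

What does the method do to the number? The next question keeps the geometries and changes only the energy method. Keeping the structures of the saddle point and of the minima on both sides as B3LYP-D3(BJ)/def2-SVP gave them, the barrier in electronic energy above the reactant at its lowest located minimum in the gas phase is 20.4 kcal/mol at B3LYP-D3(BJ)/def2-SVP, 21.0 kcal/mol at B3LYP/6-31G(d), 22.4 kcal/mol at PBE0-D3(BJ)/def2-TZVP, 24.7 kcal/mol at ωB97X-D/def2-TZVP and 24.6 kcal/mol at ωB97M-V/def2-TZVP. Each method can also be set against the level that produced the geometries. Taking them in turn, in electronic energy in the gas phase, the change from B3LYP-D3(BJ)/def2-SVP to B3LYP/6-31G(d)//B3LYP-D3(BJ)/def2-SVP moves the barrier, counted from the reactant at its lowest located minimum, by 0.6 kcal/mol, which counts as about the same. Next, in electronic energy in the gas phase, the change from B3LYP-D3(BJ)/def2-SVP to PBE0-D3(BJ)/def2-TZVP//B3LYP-D3(BJ)/def2-SVP raises the barrier, counted from the reactant at its lowest located minimum, by 2.1 kcal/mol. Then, in electronic energy in the gas phase, the change from B3LYP-D3(BJ)/def2-SVP to ωB97X-D/def2-TZVP//B3LYP-D3(BJ)/def2-SVP raises the barrier, counted from the reactant at its lowest located minimum, by 4.3 kcal/mol.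

What does a surrounding continuum do? This question returns to the level of the geometries and takes two media, each with two models. For the first medium, going from the gas phase to a conductor-like polarizable continuum model of acetonitrile at B3LYP-D3(BJ)/def2-SVP, in electronic energy, raises the barrier, counted from the reactant at its lowest located minimum, by 1.6 kcal/mol, and going from the gas phase to the SMD (solvation model based on density) continuum model of acetonitrile at B3LYP-D3(BJ)/def2-SVP, in electronic energy, raises the barrier, counted from the reactant at its lowest located minimum, by 2.2 kcal/mol. For the second medium, going from the gas phase to a conductor-like polarizable continuum model of toluene at B3LYP-D3(BJ)/def2-SVP, in electronic energy, moves the barrier, counted from the reactant at its lowest located minimum, by 0.9 kcal/mol, which counts as about the same, and going from the gas phase to the SMD (solvation model based on density) continuum model of toluene at B3LYP-D3(BJ)/def2-SVP, in electronic energy, raises the barrier, counted from the reactant at its lowest located minimum, by 1.6 kcal/mol.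

Where does the step lead? The opening has a reaction energy of -3.3 kcal/mol in electronic energy between the minima at the two ends of the path at B3LYP-D3(BJ)/def2-SVP in the gas phase. The path also shows a reaction energy of -0.6 kcal/mol in electronic energy between the minima at the two ends of the path at ωB97M-V/def2-TZVP//B3LYP-D3(BJ)/def2-SVP in the gas phase. The step comes with a reaction energy of -0.8 kcal/mol in electronic energy between the separate, relaxed molecules of the two sides at ωB97M-V/def2-TZVP//B3LYP-D3(BJ)/def2-SVP in the gas phase. The blind forecast of 2.0 kcal/mol for the reaction energy in electronic energy between the separate, relaxed molecules of the two sides at ωB97M-V/def2-TZVP//B3LYP-D3(BJ)/def2-SVP in the gas phase was 2.8 kcal/mol too high.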